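Start with what the forecaster could see, and what it could not. It had the drawn structures, the list of bonds that change, and the level and medium of the calculation; it had no computed number at all. You can read the same things off the drawing. The reactant `C/[N:7]=[N:2]/[C:5](=O)[O:4]O` is an open chain in which the azo pair N7 and N2 is joined through N2 to the carbonyl carbon C5, and C5 carries the hydroperoxy group through O4. The product `C[N:7]1[N:2]([O:4]O)[C:5]1=O` has a three-membered ring of N7, N2 and C5. What has to happen on the way? C5-O4 breaks, O4-N2 forms, C5-N7 forms and closes the ring, and N2-N7 drops to a single bond.

How did the forecaster get from there to numbers? The forecaster reasoned that a small ring with a carbonyl group in it would be costly to build. It reasoned that lone pairs on the two ring nitrogens and on the peroxide oxygen should repel one another in the product. The forecaster argued that a comparatively strong acyl-oxygen bond would be traded for a weak nitrogen-oxygen bond, and that the azo double bond would be given up as well. The forecaster concluded that the step should cost energy overall, so that the transition state should look like the product. It pictured the migrating oxygen roughly midway between the atom it leaves and the atom it joins, and expected it to sit slightly closer to the receiving nitrogen. For the barrier it expected the range of a rearrangement that looks forbidden.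

Now the geometry of the saddle point, where the reacting atoms form a ring of four atoms. Where is O4 relative to the carbon it leaves? The optimised structure has a C5-O4 distance of 1.85 Å at the transition state, against a C5-O4 distance of 1.35 Å at the reactant end of the path. On this breaking bond, the blind forecast of 1.95 Å for C5-O4 at the transition state is 0.10 Å longer than the calculated value and counts as a hit. And on the receiving side? There the calculation finds an O4-N2 distance of 1.97 Å. The forecast of 1.85 Å for O4-N2 is 0.12 Å shorter than the calculated value and counts as a hit. The guess that O4 would sit slightly closer to the receiving nitrogen does not hold, though: it sits closer to the carbon it leaves.

How far have the bonds come? A word on definitions: charges are IAO charges and bond orders are Wiberg bond orders in the IAO basis, at B3LYP-D3(BJ)/def2-SVP. By that count C5-N7 has made 74% of its change in bond order at the transition state, and C5-O4 has made 70% of its change in bond order. For the nitrogen-oxygen bond, O4-N2 has made 39% of its change in bond order. You can also take the mean: on average the three forming and breaking bonds stand at 61% of their change in bond order. As to the place of the saddle point on the path, the blind forecast that the transition state would be late holds: the transition state is late.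

That leaves the energy, and you need the convention: the level is ωB97M-V/def2-TZVP//B3LYP-D3(BJ)/def2-SVP in the gas phase and the energies are given in electronic energy, unless something else is named; a barrier is counted from the minimum at the reactant end of the path. How high is the climb? The computed path has a barrier in electronic energy above the minimum at the reactant end of the path at ωB97M-V/def2-TZVP//B3LYP-D3(BJ)/def2-SVP in the gas phase that comes to 82.6 kcal/mol. Set beside that value, the blind forecast of 52.0 kcal/mol for the barrier in electronic energy above the minimum at the reactant end of the path at ωB97M-V/def2-TZVP//B3LYP-D3(BJ)/def2-SVP in the gas phase lies 30.6 kcal/mol under the calculated value.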